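The bonds to be made and broken carry their atom labels in the reaction as drawn: `Cl[C:4]#[N+:6][N-:7]c1ccccc1.Fc1ccccc1[C:2]#[CH:1]>>Fc1ccccc1-[c:2]1[n:7](-c2ccccc2)[n:6][c:4](Cl)[cH:1]1`. As drawn, from left to right, this step is a 1,3-dipolar cycloaddition of a nitrile imine to an alkyne. On the left stand two separate molecules. The nitrile imine `Cl[C:4]#[N+:6][N-:7]c1ccccc1` is a chain of C4, N6 and N7, with a triple bond between C4 and N6, a formal positive charge on N6 and a formal negative charge on N7. Its carbon end, C4, bears chlorine, and its nitrogen end, N7, bears a phenyl ring. The alkyne `[CH:1]#[C:2]c1ccccc1F` has its triple bond between C1 and C2; C1 is the terminal carbon and bears hydrogen, and C2 bears a phenyl ring with fluorine in the ortho position. On the right stands one molecule, the pyrazole `Fc1ccccc1-[c:2]1[cH:1][c:4](Cl)[n:6][n:7]1-c1ccccc1`, with a five-membered ring of C2, N7, N6, C4 and C1. Two bonds form: the new bond C4-C1 joins the chlorine-bearing carbon to the terminal alkyne carbon, and the new bond N7-C2 joins the phenyl-bearing nitrogen to the internal alkyne carbon. In the drawing, no pair of bonded atoms comes apart. Neither of the two triple bonds of the left side stands on the right, and the atoms of each stay bonded to one another within the ring. The pair of formal charges is gone as well, and the pyrazole is drawn neutral. The two aryl groups stand on neighbouring ring atoms, N7 and C2, and C1 lies between C2 and C4. The class is one in which two molecules become one; a single level serves throughout, B3LYP-D3(BJ)/def2-SVP in the gas phase, for geometries and harmonic frequencies too; both reaction energies are differences between the separate, relaxed molecules of the two sides, product side less reactant side; each species counts as an ideal gas at 1 atm, 298.15 K. In electronic energy the reaction energy is -112.3 kcal/mol, in free energy -92.6 kcal/mol: this step's correction comes to +19.7 kcal/mol. Two molecules end as one, so free motion has turned into vibration: the entropy term alone comes to +15.6 kcal/mol; the remaining +4.1 kcal/mol of the correction comes from zero-point energy and thermal enthalpy. Across all classes, over 22,021 computed steps in which two molecules become one (none larger than 28 non-hydrogen atoms), +18.1 kcal/mol is the median correction, and from +16.1 kcal/mol to +19.7 kcal/mol lie four in five; where no class is known, add 18.1 kcal/mol to the electronic reaction energy and keep a margin of 2.0 kcal/mol. That margin comes from the classes counted, most of them cycloadditions, and does not hold for every class: many steps that join two molecules add only about 15 kcal/mol. The 384 steps counted for this class have their median correction at +20.0 kcal/mol, and four in five of the corrections lie between +18.5 kcal/mol and +21.5 kcal/mol; this step's own correction lies inside that range. The reaction energy in free energy of a further step of this class is estimated by its electronic reaction energy plus 20.0 kcal/mol, the margin being 1.5 kcal/mol, as far as that range reaches from the median; the margins told here describe the correction's spread, not the reaction energy's accuracy. On this step the coarser rule gives -94.2 kcal/mol against -92.6 kcal/mol computed: 1.6 kcal/mol apart, inside the coarser rule's margin of 2.0 kcal/mol. The class's rule on this step: -112.3 kcal/mol plus 20.0 kcal/mol gives -92.3 kcal/mol, 0.3 kcal/mol from the computed -92.6 kcal/mol, inside the class's margin of 1.5 kcal/mol; here the class's rule comes nearer.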